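`C[C@H:1]1C[NH:2][C:3](=O)[O:8]1`

Student: How high is the barrier when this cyclic carbamate gives up carbon dioxide, and which bond at C1 has changed further at the saddle point?

Here is the problem as it is set. The reaction is `C[C@H:1]1C[NH:2][C:3](=O)[O:8]1>>C[C@H:1]1C[NH:2]1.O=[C:3]=[O:8]`. The energies at ωB97X-D3/def2-TZVP are enthalpies in the gas phase, each side as the set optimised it, the molecules of a side together as one complex: the energies and the saddle point come from the data set of Grambow, Pattanaik and Green, which checked that the motion of the imaginary mode fits the bonds that change and reports no path followed down from the saddle point. Ours, at B3LYP-D3(BJ)/def2-SVP on the set's geometries, are the bond orders (Wiberg, IAO basis), the IAO charges and any energy named at that level. How high is the barrier above the reactant, and which of the two changing bonds at C1 has made the greater share of its change at the transition state?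

Read the structures side by side. The reactant is a five-membered ring in which C1 bears a methyl group and the ring oxygen O8, while N2 is bonded to the carbonyl carbon C3. In the products there is a three-membered ring with nitrogen, and carbon dioxide beside it. So C1-N2 forms, C1-O8 breaks and N2-C3 breaks. The reacting atoms C1, N2, C3 and O8 make a ring of four atoms at the transition state.

What would one expect from the structures alone? The forecaster reasoned that N2 is a poor internal nucleophile, since it keeps its hydrogen and shares its lone pair with the carbonyl group. It reasoned that this sharing must be given up when N2-C3 stretches. The forecaster argued that an uncharged oxygen leaving a secondary carbon should be costly, and that the ring should ease matters by keeping N2 near C1. It expected C1-O8 to be stretched a good deal and N2-C3 to be broken to a lesser degree.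

Now the numbers. For the climb the calculation gives a barrier of 72.9 kcal/mol above the reactant. On the barrier: the blind forecast of 52.0 kcal/mol for the barrier lies 20.9 kcal/mol under the calculated value. Between the two sides the calculation gives a reaction energy of 16.9 kcal/mol. For the way back it gives a 56.0 kcal/mol reverse barrier above the products' complex.

Next, the geometry. The calculated saddle point shows C1-N2 at 2.07 Å and C1-O8 at 2.48 Å and N2-C3 at 1.47 Å at the transition state. On the bond to the leaving oxygen: the forecast of 2.08 Å for C1-O8 is 0.40 Å shorter than the calculated value. On the bond from nitrogen to the carbonyl carbon: the forecast of 1.85 Å for N2-C3 is 0.38 Å longer than the calculated value.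

How far has each bond at C1 changed? By bond order, C1-O8 has made 83% of its change in bond order, and C1-N2 has made 42% of its change in bond order. C1-O8 is further along than C1-N2 at the transition state.

Answer: a barrier of 72.9 kcal/mol above the reactant at ωB97X-D3/def2-TZVP; C1-O8 further along than C1-N2 at the transition state.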